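`CN[CH:7]([NH2:5])[CH2:6]C.C=[C:9]=[NH:2]`

Two nitrogen groups and an ethyl group sit on C7 of the diamine, and a methylene end and an imine nitrogen flank C9 of the ketenimine: `CN[CH:7]([NH2:5])[CH2:6]C.C=[C:9]=[NH:2]>>[H]/[N:5]=[CH:7]\NC.C=[C:9]([NH2:2])[CH2:6]C`. Its class: steps of two public data sets, computed anew, in which bonds between the same elements form, break and change their order in the same pattern. In the diamine, C7 bears N5 as an amino group, a methylamino group, one hydrogen and C6, the methylene carbon of the ethyl group. N5 carries H5 and one further hydrogen. In the ketenimine, C9 carries no hydrogen: it has a double bond to the terminal methylene carbon and a double bond to N2, and N2 bears one hydrogen, the former H5 being absent from this molecule as drawn. All four molecules of the reaction are drawn open-chain and neutral. The methyl group on C6 and the methylamino group on C7 have no bond that changes, and the terminal methylene carbon of the ketenimine stays doubly bonded to C9. Two bonds break: C6-C7, between the ethyl group and C7, and H5-N5, between one hydrogen and the amino nitrogen. Two bonds form: C6-C9, between the ethyl group and the central carbon of the ketenimine, and N2-H5, between that same hydrogen and the ketenimine nitrogen. C7-N5 rises to a double bond, and C9-N2 drops to a single bond. At the saddle point, N5, C7, C6, C9, N2 and H5 form a ring of six atoms. One product is a formamidine, in which C7 bears one hydrogen, the methylamino group and a double bond to N5, and N5 bears one hydrogen. The other is an enamine, in which C9 bears the ethyl group and an amino group through N2, beside its double bond to the methylene end. Gas phase, electronic energies, barriers from the separated molecules; the geometries come from B3LYP-D3(BJ)/def2-SVP. +0.9 kcal/mol: by so much this step's barrier moves from M06-2X/def2-TZVP, 71.2 kcal/mol, to ωB97M-V/def2-TZVP, 72.1 kcal/mol. Among the 88 steps of its class computed alike the median move is +1.9 kcal/mol; between +0.4 kcal/mol and +2.6 kcal/mol lie eight of ten: this step lies inside that span. For a next step of this class computed alike: add the class's median to the barrier at M06-2X/def2-TZVP and allow for 1.5 kcal/mol: in eight of ten or more of these steps the sum lay that near the barrier at ωB97M-V/def2-TZVP. This step's own sum, 73.1 kcal/mol, misses its barrier at ωB97M-V/def2-TZVP by 1.0 kcal/mol: within the allowance; taken as it is, the barrier at M06-2X/def2-TZVP misses that at ωB97M-V/def2-TZVP by 0.9 kcal/mol; this step is itself among the 88 steps counted.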